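Bonds first, on this step: `[Cu:4]<-1(<-[P:1](C)(C(C)(C)C)C(C)(C)C)(<-[CH2:3]=[CH:2]1CN1C(N(S(n2c1ccc2)(=O)=O)Cc1ccccc1)=O)[B:5]1OC(C)(C)C(O1)(C)C>>[Cu:4]([C@H:2](CN1C(N(Cc2ccccc2)S(=O)(n2cccc12)=O)=O)[CH2:3][B:5]1OC(C(C)(C)O1)(C)C)<-[P:1](C(C)(C)C)(C(C)(C)C)C`. In the drawing C3-B5 forms while Cu4-B5 and Cu4-C3 break. What happens here is the shift of a boryl group from copper to the end carbon of a bound alkene. In the starting complex Cu4 carries di-tert-butylmethylphosphine, held through P1. The metal also holds the boryl through B5, whose boron sits in a five-membered ring with two oxygens, and it holds the alkene C2-C3 side-on. C2 carries a methylene leading to a ring nitrogen beside a carbonyl. OrbMol v2 (a neural network potential) yielded the energies and structures. The complex was taken as a singlet throughout. OrbMol v2 was fitted to ωB97M-V/def2-TZVPD, and a small network trained at that level on similar steps corrected geometries and energies alike.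

Working from a note on the starting form, the drawing and the kind of step, with no number in hand, the forecaster reasoned that the boryl group made copper electron-rich, letting the metal push density into the alkene's empty orbital while the boron's empty orbital took density from C3, which pointed to a compact four-centre migration with a modest barrier. Because the start was already a stabilised side-on complex, the forecaster counted the barrier from that minimum and charged it for part of the metal's lost push into the alkene. C3 looked unhindered and open to the boron group, while copper stayed on C2, whose electron-withdrawing, nitrogen-bearing methylene seemed likely to help the carbon-copper bond a little. The phosphine crowded the triangle, and the forecaster counted on some relief in reaching a linear alkyl, with the phosphine's strong donation keeping the boryl nucleophilic, and placed the barrier near what a carbene-supported copper boryl needed, or a little under. The trade of a weak side-on bond, a carbon-carbon pi bond and a copper-boron bond for strong carbon-boron and copper-carbon sigma bonds looked clearly downhill, and the nearby carbonyl oxygen perhaps added a weak contact to copper in the product. An exothermic step suggested an early saddle point, with Cu4-B5 stretched only a little and C3 and B5 still far apart.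

Now the calculation. Barriers start from the starting form, as gas-phase electronic energy. The path passes through a saddle point 10.6 kcal/mol above the start. The path began from a single initial conformer. The forecast of 10.5 kcal/mol for the barrier ended up 0.1 kcal/mol too low. Zero-point energy is left out of the electronic energies. The second minimum sits 25.0 kcal/mol below the first. The end form faces an activation barrier of 35.6 kcal/mol for the way back. The guess for the end minus the start, -24.0 kcal/mol, turned out 1.0 kcal/mol too high.

Then the lengths. Cu4-B5 passes from 2.04 Å before the step to 2.09 Å at the saddle. The guess for Cu4-B5 at the saddle point, 2.14 Å, ended up 0.05 Å too long. Cu4-C3 passes from 2.06 Å before the step to 2.03 Å in the transition structure and to 2.96 Å after the step. C3-B5 is 1.56 Å after the step. No length is given for C3-B5 in the transition state, where the method is less certain. Watch the alkene carbons: C2-C3 moves from 1.38 Å before the step to 1.48 Å at the saddle point and to 1.56 Å after the step. Cu4-C2 stands at 2.01 Å in the transition structure, against 2.14 Å before the step and 1.97 Å after the step. Cu4-P1 measures 2.19 Å in the transition state, against 2.29 Å before the step and 2.24 Å after the step. Last item for the notes: the direction of addition was set by the drawing and not found by the calculation, and the direction with Cu4 on C3 is not told here.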